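Two bonds have to be made in `C/[CH:6]=[N+:8]1\CCC(=O)[N-:7]1.C[N:1]=[CH2:4]>>C[C@H:6]1[N:8]2CCC(=O)[N:7]2[N:1](C)[CH2:4]1`: C6-C4 forms and N7-N1 forms. No bond on the drawing breaks; C6-N8 drops to a single bond, and C4-N1 drops to a single bond. Let us read the left side of the board slowly. N8 carries the plus charge and N7 the minus charge, both in a five-membered ring where a carbonyl group stands next to N7, and C6 bears a methyl group. The partner has a methylene end at C4 and a methyl group on N1. Joining C6 to C4 and N7 to N1 closes a new five-membered ring of C6, N8, N7, N1 and C4, which shares the atoms N8 and N7 with the old ring. Neither formal charge remains in the product as drawn.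

As drawn, from left to right, this step is a 1,3-dipolar cycloaddition of an azomethine imine to an imine. This way round is one of two ways in which these two partners could add; calculation alone does not settle which way such partners take in an experiment.

The saddle point we take up has the exo shape. It and the minima on both sides are optimised at B3LYP-D3(BJ)/def2-SVP in the gas phase, and every other level we write up is a single point on those geometries. How high is the barrier at the geometry's own level? What does the reaction energy come to? And how far do these numbers differ from one level to another?

Here the level is B3LYP-D3(BJ)/def2-SVP in the gas phase, energies are told in electronic energy and a barrier is measured from the separated molecules, save where something else is named. For this step the calculation finds a barrier of 9.1 kcal/mol above the separated molecules, in electronic energy at B3LYP-D3(BJ)/def2-SVP in the gas phase. Between its two sides we have a reaction energy of -16.3 kcal/mol between the separate, relaxed molecules of the two sides, in electronic energy at B3LYP-D3(BJ)/def2-SVP in the gas phase.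

Now we hold on to the functional and swap the basis set. With that change the step carries a barrier of 9.2 kcal/mol above the separated molecules, in electronic energy at B3LYP-D3(BJ)/6-31G(d)//B3LYP-D3(BJ)/def2-SVP in the gas phase. Its two sides now stand at a reaction energy of -13.7 kcal/mol between the separate, relaxed molecules of the two sides, in electronic energy at B3LYP-D3(BJ)/6-31G(d)//B3LYP-D3(BJ)/def2-SVP in the gas phase. Set against B3LYP-D3(BJ)/def2-SVP, B3LYP-D3(BJ)/6-31G(d)//B3LYP-D3(BJ)/def2-SVP moves the barrier, counted from the separated molecules, by 0.1 kcal/mol: the two values count as about the same; both barriers are in electronic energy in the gas phase.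

Next we change functional and basis set at once, beginning with PBE0-D3(BJ)/def2-TZVP. Here the step has a barrier of 11.6 kcal/mol above the separated molecules, in electronic energy at PBE0-D3(BJ)/def2-TZVP//B3LYP-D3(BJ)/def2-SVP in the gas phase. Across the step we write a reaction energy of -18.1 kcal/mol between the separate, relaxed molecules of the two sides, in electronic energy at PBE0-D3(BJ)/def2-TZVP//B3LYP-D3(BJ)/def2-SVP in the gas phase. Set against B3LYP-D3(BJ)/def2-SVP, PBE0-D3(BJ)/def2-TZVP//B3LYP-D3(BJ)/def2-SVP raises the barrier, counted from the separated molecules, by 2.5 kcal/mol; both barriers are in electronic energy in the gas phase.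

We keep that basis set and put ωB97M-V/def2-TZVP on the board. The saddle point now comes with a barrier of 14.5 kcal/mol above the separated molecules, in electronic energy at ωB97M-V/def2-TZVP//B3LYP-D3(BJ)/def2-SVP in the gas phase. For the two sides we note a reaction energy of -18.0 kcal/mol between the separate, relaxed molecules of the two sides, in electronic energy at ωB97M-V/def2-TZVP//B3LYP-D3(BJ)/def2-SVP in the gas phase. Set against B3LYP-D3(BJ)/def2-SVP, ωB97M-V/def2-TZVP//B3LYP-D3(BJ)/def2-SVP raises the barrier, counted from the separated molecules, by 5.4 kcal/mol; both barriers are in electronic energy in the gas phase.

Another basis set enters with M06-2X/6-311+G(d,p). The step here shows a barrier of 13.0 kcal/mol above the separated molecules, in electronic energy at M06-2X/6-311+G(d,p)//B3LYP-D3(BJ)/def2-SVP in the gas phase. Its two sides give a reaction energy of -17.4 kcal/mol between the separate, relaxed molecules of the two sides, in electronic energy at M06-2X/6-311+G(d,p)//B3LYP-D3(BJ)/def2-SVP in the gas phase. Set against B3LYP-D3(BJ)/def2-SVP, M06-2X/6-311+G(d,p)//B3LYP-D3(BJ)/def2-SVP raises the barrier, counted from the separated molecules, by 3.9 kcal/mol; both barriers are in electronic energy in the gas phase.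

That basis set stays for the remaining entry, ωB97X-D/6-311+G(d,p). On this line we enter a barrier of 13.2 kcal/mol above the separated molecules, in electronic energy at ωB97X-D/6-311+G(d,p)//B3LYP-D3(BJ)/def2-SVP in the gas phase. Beside it goes a reaction energy of -18.2 kcal/mol between the separate, relaxed molecules of the two sides, in electronic energy at ωB97X-D/6-311+G(d,p)//B3LYP-D3(BJ)/def2-SVP in the gas phase. Set against B3LYP-D3(BJ)/def2-SVP, ωB97X-D/6-311+G(d,p)//B3LYP-D3(BJ)/def2-SVP raises the barrier, counted from the separated molecules, by 4.1 kcal/mol; both barriers are in electronic energy in the gas phase.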